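The forecaster could see the structures, the two bonds that change, the level and the medium. It could see no number of the calculation. The step as drawn is `Cc1c(-c2csc(n2)NC(=O)[C@@H](N)[N:5]([C@@H](C(C)C)C(O)=O)CCC[CH2:6][Br:4])cc(n1C)C>>Cc1n(C)c(cc1-c1csc(NC(=O)[C@@H](N)[N+:5]2([C@H](C(=O)O)C(C)C)[CH2:6]CCC2)n1)C.[Br-:4]`.

The drawing shows a ring closure in which an amine drives out bromide from its own chain.

What do the structures show? N5 carries a chain of four carbons, and the terminal carbon of that chain, C6, bears Br4. N5 also carries the carbon with the amino group and the amide, and the carbon with the carboxylic acid and the isopropyl group. The bond N5-C6 forms and C6-Br4 breaks. The product holds a five-membered ring with a positive formal charge on its nitrogen, and bromide stands beside it as an anion.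

How high should the barrier be? The forecaster reasoned that a neutral molecule would turn into an ion pair and that nothing in the gas phase would stabilize that charge separation. The forecaster thought the tether would help by placing the nitrogen close to C6. It expected a small penalty because the ring geometry would bend the attack slightly away from linear. The forecaster judged N5 a poor nucleophile because electron-withdrawing neighbours would weaken the donor ability of its lone pair. It expected the groups on N5 to hinder quaternization as well. Against this, the carboxylic acid should curl toward the departing bromide and stabilize its developing charge, which should partly offset those penalties. The forecaster concluded with a single figure for the barrier.

How long should the changing bonds be at the saddle point? The forecaster reasoned that the charge-separating character should make the transition state late. It guessed a single length for each bond, with N5-C6 expected to remain clearly longer than in the product.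

What energies come out? The origin of both energies and geometries is OrbMol v2 (a neural network potential). Gas-phase electronic energy is meant, counted from the starting minimum. The ring closure has a reaction energy that comes to 5.3 kcal/mol from one end of the path to the other, the products staying together as an ion pair. For the climb to the saddle point, the computation returns a barrier of 38.1 kcal/mol. The blind forecast of 26.0 kcal/mol for the barrier ended up 12.1 kcal/mol too low. A single starting conformer stands behind the barrier.

What of the bond that breaks? The computed structures have C6-Br4 of length 1.95 Å at the start of the path and C6-Br4 at 2.46 Å at the transition state. The forecast of 2.52 Å for C6-Br4 proved 0.06 Å too long.

What of the bond that forms? The optimised geometries place N5-C6 at 1.54 Å at the product end and N5-C6 at 2.05 Å at the saddle. The forecast of 2.08 Å for N5-C6 was 0.03 Å too long. The potential was fitted to ωB97M-V with def2-TZVPD. The reaction energy is uphill only because nothing solvates the ions in the gas phase: in a polar solvent such a ring closure runs downhill, to the ammonium salt.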